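In `O=C/[CH:6]=[CH:1]/[CH:9]=[CH:2]/CCC[CH:8]=[CH2:7]`, a formyl group sits on C6, at one end of the conjugated chain C6, C1, C9, C2. C2 carries a tether of three methylene groups that ends at C8, and C8 is double-bonded to the methylene end C7. The step is drawn as `O=C/[CH:6]=[CH:1]/[CH:9]=[CH:2]/CCC[CH:8]=[CH2:7]>>O=C[C@H:6]1[CH2:7][C@@H:8]2CCC[C@H:2]2[CH:9]=[CH:1]1`. The step drawn here, read from left to right, is an intramolecular Diels-Alder reaction. The bonds C2-C8 and C6-C7 form, C9-C1 rises to a double bond, and C2-C9, C1-C6 and C8-C7 each drop to a single bond. The product `O=C[C@@H]1C=C[C@@H]2CCC[C@H]2C1` holds a five-membered ring fused to a six-membered ring.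

How high is the climb to the saddle point of this step? Is that height one number, or does it depend on the kind of energy, the level and the medium? To fix a reference, the level is ωB97M-V/def2-TZVP//B3LYP-D3(BJ)/def2-SVP in the gas phase, the energies are given in electronic energy and a barrier is counted from the reactant at its lowest located minimum, unless something else is named.

The starting value is a barrier of 27.5 kcal/mol above the reactant at its lowest located minimum, in electronic energy at ωB97M-V/def2-TZVP//B3LYP-D3(BJ)/def2-SVP in the gas phase. Next comes a barrier of 28.2 kcal/mol above the reactant at its lowest located minimum, in electronic energy with zero-point energy at ωB97M-V/def2-TZVP//B3LYP-D3(BJ)/def2-SVP in the gas phase. The enthalpy of activation is the difference in enthalpy between the transition state and the reactant, each with its zero-point and thermal energy included. For this step, the calculation arrives at a barrier of 26.9 kcal/mol above the reactant at its lowest located minimum, in enthalpy at ωB97M-V/def2-TZVP//B3LYP-D3(BJ)/def2-SVP in the gas phase. The step then has a barrier of 31.2 kcal/mol above the reactant at its lowest located minimum, in free energy (harmonic, 1 atm) at ωB97M-V/def2-TZVP//B3LYP-D3(BJ)/def2-SVP in the gas phase. A different treatment of the low modes brings a barrier of 30.3 kcal/mol above the reactant at its lowest located minimum, in free energy (low modes after Grimme, 1 atm) at ωB97M-V/def2-TZVP//B3LYP-D3(BJ)/def2-SVP in the gas phase. The change of standard state appears in the final pair of values, a barrier of 31.2 kcal/mol above the reactant at its lowest located minimum, in free energy (harmonic, 1 M) at ωB97M-V/def2-TZVP//B3LYP-D3(BJ)/def2-SVP in the gas phase and a barrier of 30.3 kcal/mol above the reactant at its lowest located minimum, in free energy (low modes after Grimme, 1 M) at ωB97M-V/def2-TZVP//B3LYP-D3(BJ)/def2-SVP in the gas phase.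

What happens when the structures stay as they are and only the method of the energy calculation changes? In that comparison, with the saddle point and the minima on both sides kept as optimised at B3LYP-D3(BJ)/def2-SVP, the barrier in electronic energy above the reactant at its lowest located minimum in the gas phase comes to 23.6 kcal/mol at B3LYP-D3(BJ)/def2-SVP, 23.5 kcal/mol at B3LYP-D3(BJ)/6-31G(d), 20.6 kcal/mol at PBE0-D3(BJ)/def2-SVP, 28.3 kcal/mol at ωB97X-D/6-311+G(d,p) and 27.5 kcal/mol at ωB97M-V/def2-TZVP. Set against the level of the geometries, in electronic energy in the gas phase, the change from B3LYP-D3(BJ)/def2-SVP to B3LYP-D3(BJ)/6-31G(d)//B3LYP-D3(BJ)/def2-SVP moves the barrier, counted from the reactant at its lowest located minimum, by 0.1 kcal/mol: the two values count as about the same. In the same comparison, in electronic energy in the gas phase, the change from B3LYP-D3(BJ)/def2-SVP to PBE0-D3(BJ)/def2-SVP//B3LYP-D3(BJ)/def2-SVP lowers the barrier, counted from the reactant at its lowest located minimum, by 3.0 kcal/mol, and in electronic energy in the gas phase, the change from B3LYP-D3(BJ)/def2-SVP to ωB97X-D/6-311+G(d,p)//B3LYP-D3(BJ)/def2-SVP raises the barrier, counted from the reactant at its lowest located minimum, by 4.7 kcal/mol.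

Four continuum treatments of the medium remain. Going from the gas phase to a conductor-like polarizable continuum model of acetonitrile at B3LYP-D3(BJ)/def2-SVP, in electronic energy, moves the barrier, counted from the reactant at its lowest located minimum, by 0.5 kcal/mol: the two values count as about the same, and going from the gas phase to the SMD (solvation model based on density) continuum model of acetonitrile at B3LYP-D3(BJ)/def2-SVP, in electronic energy, moves the barrier, counted from the reactant at its lowest located minimum, by 0.5 kcal/mol: the two values count as about the same. In the same way, going from the gas phase to a conductor-like polarizable continuum model of toluene at B3LYP-D3(BJ)/def2-SVP, in electronic energy, moves the barrier, counted from the reactant at its lowest located minimum, by 0.3 kcal/mol: the two values count as about the same, and going from the gas phase to the SMD (solvation model based on density) continuum model of toluene at B3LYP-D3(BJ)/def2-SVP, in electronic energy, moves the barrier, counted from the reactant at its lowest located minimum, by 0.4 kcal/mol: the two values count as about the same.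

Where does the step lead? The step has a reaction energy of -27.8 kcal/mol between the minima at the two ends of the path, in electronic energy at B3LYP-D3(BJ)/def2-SVP in the gas phase. The calculation also gives a reaction energy of -33.6 kcal/mol between the minima at the two ends of the path, in electronic energy at ωB97M-V/def2-TZVP//B3LYP-D3(BJ)/def2-SVP in the gas phase.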